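Notes to self on this cycloaddition-type step, going through it from the reactant end.

At the reactant end there are two separate molecules. One is `Cc1nccnn1`, a six-membered ring with three nitrogens and one methyl group. The other is `C=C(C)CC`, an alkene with a methylene end and, at the other end, a carbon carrying a methyl and an ethyl group. The whole labelled reaction, to keep the numbering at hand: `C[c:3]1[n:1][cH:10][cH:4][n:5][n:8]1.CC[C:2](C)=[CH2:6]>>CC[C@@:2]1(C)[C@H:4]2[CH:10]=[N:1][C@:3](C)([N:8]=[N:5]2)[CH2:6]1`.

Going round the ring: C3, which holds the methyl group, then N1, C10, C4, N5, N8, and back to C3. In the alkene, C6 is the methylene end and C2 is the substituted carbon. C3 and C4 stand opposite each other in the ring, so the alkene can span it.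

Two bonds form: C3-C6 and C4-C2. C6-C2 drops to a single bond. N8-N5 rises to a double bond, and so does N1-C10. C3-N8, N5-C4, C3-N1 and C10-C4 drop to single bonds.

The product is `CC[C@:2]1(C)[CH2:6][C@:3]2(C)[N:1]=[CH:10][C@H:4]1[N:5]=[N:8]2`. C3 and C4 are its bridgeheads, joined through N8 and N5, through N1 and C10, and through C6 and C2. C3 now has four neighbours: its methyl carbon, N1, N8 and C6. C2 has its methyl group, its ethyl group, C6 and C4. Every atom of both molecules is still there, and no hydrogen has moved.

Open questions. How high is the barrier? Where on the path does the transition state lie? Do C3-C6 and C4-C2 change together or one after the other?

Conventions for these notes: energies are given in electronic energy at B3LYP-D3(BJ)/def2-SVP in the gas phase, unless something else is named, and a barrier is counted from the complex of the two partners. Also, the bond orders are of Wiberg's kind, in the IAO basis.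

Now the path. Near the reactant end, the thing to look at is the pair of gaps between the two molecules. In the calculation, at 4% of the stretch of the path in which the bonds change the electronic energy at B3LYP-D3(BJ)/def2-SVP in the gas phase is 10.6 kcal/mol above the complex of the two partners, with C3-C6 at 2.56 Å (bond order 0.06), C4-C2 at 2.69 Å (0.05).

Next comes the top of the path. The transition state lies at 54% of the stretch of the path in which the bonds change. The height of that saddle point is a barrier of 23.4 kcal/mol in electronic energy above the complex of the two partners at B3LYP-D3(BJ)/def2-SVP in the gas phase. Beside it stands a barrier of 25.0 kcal/mol in electronic energy above the complex of the two partners at ωB97M-V/def2-TZVP//B3LYP-D3(BJ)/def2-SVP in the gas phase. Judged by how far the bond changes have come, the transition state is central.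

Now each new bond on its own. For the bond from the methyl-bearing ring carbon to the methylene end, C3-C6 is half changed at 56% of the stretch of the path in which the bonds change. For the bond from the opposite ring carbon to the substituted alkene carbon, C4-C2 is half changed at 61% of that stretch. As for the overall course, along the path the bonds change in one stage.

The last place to look is past the top, on the product side, at the same two carbon pairs. The computed path has at 76% of the stretch of the path in which the bonds change the electronic energy at B3LYP-D3(BJ)/def2-SVP in the gas phase is 15.2 kcal/mol above the complex of the two partners, with C3-C6 at 1.81 Å (bond order 0.75), C4-C2 at 1.99 Å (0.64).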